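Take the reaction `COC(OC)/[CH:4]=[CH:7]/[CH2:3][S@:1](C)=[O:9]>>COC(OC)[C@@H:4]([CH:7]=[CH2:3])[O:9][S:1]C`: the bond to be made is C4-O9, and the bond to be broken is C3-S1. As drawn, from left to right, this step is a [2,3]-sigmatropic rearrangement of an allylic sulfoxide or selenoxide (the Mislow-Evans type).

What is the reactant? You have a chain of four carbons with a sulfoxide at one end. The sulfur S1 bears a methyl group, the oxygen O9 through a double bond as drawn, and the methylene carbon C3, and it is drawn with a defined configuration. C3 is joined to C7, and C7 is joined to C4 by a trans double bond. And what sits at C4? It carries one hydrogen and the acetal carbon, which bears two methoxy groups and a hydrogen of its own. That acetal carbon stands outside the reacting atoms, and its bonds stay as they are.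

Now, what changes between the labelled atoms? C4-O9 forms and C3-S1 breaks. C7-C3 rises to a double bond, C4-C7 drops to a single bond, and S1-O9 drops to a single bond. At the saddle point, the reacting atoms C4, C7, C3, S1 and O9 form a ring of five atoms.

And what do you find in the product? C4 now bears O9, its hydrogen, the acetal carbon and a vinyl group made of C7 and C3, and C4 is drawn with a defined configuration. S1 now bears O9 and the methyl group, which makes the product a sulfenate ester.

Barriers from the reactant at its lowest located minimum, in electronic energy, in the gas phase, on geometries optimised at B3LYP-D3(BJ)/def2-SVP. The barrier of this step: 25.3 kcal/mol at M06-2X/def2-TZVP; 26.0 kcal/mol at ωB97M-V/def2-TZVP; the move, +0.7 kcal/mol. Its class, 114 steps computed alike, has a median of +0.5 kcal/mol for that change, with eight of ten from -0.2 kcal/mol to +1.0 kcal/mol: this step lies inside that span. The class's median move, +0.5 kcal/mol, is small: what counts on a next step of this class computed alike is the allowance: the barrier at M06-2X/def2-TZVP with the median added came within 0.7 kcal/mol of the barrier at ωB97M-V/def2-TZVP in eight of ten or more of these steps. For this step the sum is 25.8 kcal/mol and the barrier at ωB97M-V/def2-TZVP 26.0 kcal/mol: 0.2 kcal/mol apart, within the allowance; with nothing added the two barriers lie 0.7 kcal/mol apart; this step is one of the 114 steps counted.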